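Two bonds have to be made and none broken in `Fc1cc(F)cc([C:6]#[N+:7][CH2-:1])c1.Fc1cc(F)cc([C:8]#[N:3])c1>>Fc1cc(F)cc([C:6]2=[N:7][CH2:1][N:3]=[C:8]2c2cc(F)cc(F)c2)c1`: C6-C8 forms and C1-N3 forms. In `[CH2-:1][N+:7]#[C:6]c1cc(F)cc(F)c1`, C6 is triply bonded to N7, N7 bears a positive formal charge, and C1, a methylene end, bears a negative one. C8 and N3 are the two atoms of the cyano group in `[N:3]#[C:8]c1cc(F)cc(F)c1`. Each of C6 and C8 carries a phenyl ring with two fluorine atoms. C8-N3 and C6-N7 are each a triple bond as drawn on the left and a double bond in `Fc1cc(F)cc([C:6]2=[N:7][CH2:1][N:3]=[C:8]2c2cc(F)cc(F)c2)c1`, while C1-N7 is drawn single on both sides. The product holds a five-membered ring of C6, N7, C1, N3 and C8, and it carries no formal charge. As drawn, from left to right, this step is a 1,3-dipolar cycloaddition of a nitrile ylide to a cyano group.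

How high does the saddle point of this ring closure lie at the level of its own geometry? What height does the same structure have at other levels, and how far does each value differ from the first? Which reaction energy stands beside each barrier?

The level is B3LYP-D3(BJ)/def2-SVP in the gas phase, the energies are given in electronic energy and a barrier is counted from the separated molecules, unless something else is named. The saddle point and the minima on both sides were optimised at B3LYP-D3(BJ)/def2-SVP, and every other level named from here on is a single point on those geometries.

The geometry's own level gives the step a 2.9 kcal/mol barrier at B3LYP-D3(BJ)/def2-SVP in the gas phase, in electronic energy, above the separated molecules. Another basis set comes next, and with it the step has a 1.4 kcal/mol barrier at B3LYP-D3(BJ)/6-31G(d)//B3LYP-D3(BJ)/def2-SVP in the gas phase, in electronic energy, above the separated molecules. The same saddle point also carries a 12.9 kcal/mol barrier at B3LYP-D3(BJ)/6-31G(d)//B3LYP-D3(BJ)/def2-SVP in the gas phase, in electronic energy, above the complex of the two partners. The depth of the complex is no sharp number here: in a double-zeta basis close partners borrow each other's basis functions, and that lowers both the complex and the transition state by a few kcal/mol against the separated molecules.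

Two further levels remain, each with a functional of its own. The first of them assigns the saddle point a 3.2 kcal/mol barrier at PBE0-D3(BJ)/def2-TZVP//B3LYP-D3(BJ)/def2-SVP in the gas phase, in electronic energy, above the separated molecules. The second assigns it a 4.9 kcal/mol barrier at ωB97X-D/def2-SVP//B3LYP-D3(BJ)/def2-SVP in the gas phase, in electronic energy, above the separated molecules.

Now the reaction energies, taken in the same order of levels. The geometry's own level assigns the step a -62.1 kcal/mol reaction energy at B3LYP-D3(BJ)/def2-SVP in the gas phase, in electronic energy, between the separate, relaxed molecules of the two sides. With the other basis set, the entry is a -64.5 kcal/mol reaction energy at B3LYP-D3(BJ)/6-31G(d)//B3LYP-D3(BJ)/def2-SVP in the gas phase, in electronic energy, between the separate, relaxed molecules of the two sides. The two remaining levels give a -68.6 kcal/mol reaction energy at PBE0-D3(BJ)/def2-TZVP//B3LYP-D3(BJ)/def2-SVP in the gas phase, in electronic energy, between the separate, relaxed molecules of the two sides and a -70.3 kcal/mol reaction energy at ωB97X-D/def2-SVP//B3LYP-D3(BJ)/def2-SVP in the gas phase, in electronic energy, between the separate, relaxed molecules of the two sides.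

That leaves the barrier at each single-point level, placed beside the barrier at the geometry's own level and taken in the same order as before. Set against B3LYP-D3(BJ)/def2-SVP, B3LYP-D3(BJ)/6-31G(d)//B3LYP-D3(BJ)/def2-SVP lowers the barrier, counted from the separated molecules, by 1.5 kcal/mol; both barriers are in electronic energy in the gas phase. For the next level, set against B3LYP-D3(BJ)/def2-SVP, PBE0-D3(BJ)/def2-TZVP//B3LYP-D3(BJ)/def2-SVP moves the barrier, counted from the separated molecules, by 0.3 kcal/mol: the two values count as about the same; both barriers are in electronic energy in the gas phase. For the remaining one, set against B3LYP-D3(BJ)/def2-SVP, ωB97X-D/def2-SVP//B3LYP-D3(BJ)/def2-SVP raises the barrier, counted from the separated molecules, by 2.0 kcal/mol; both barriers are in electronic energy in the gas phase.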